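The groups at the reacting atoms can be read straight from the drawing: `CC[C:5]#[N+:2][CH2-:8].C1CC[C:9](=[O:3])C1>>CC[C:5]1=[N:2][CH2:8][O:3][C:9]12CCCC2`. As drawn, from left to right, this step is a 1,3-dipolar cycloaddition of a nitrile ylide to a carbonyl group.

The left side holds two molecules. In the nitrile ylide, N2 stands between C5 and C8 and carries a formal positive charge, while C8 carries a formal negative charge. C5 bears an ethyl group and is joined to N2 by a triple bond. C8 is a methylene end with two hydrogens, joined to N2 by a single bond. The other molecule is cyclopentanone, a ketone with a five-membered ring. Its carbonyl carbon, C9, has a double bond to O3 and a ring methylene group on each side. The right side holds one molecule, with no formal charges. Two bonds form, C5-C9 and C8-O3. The C9-O3 bond drops to a single bond, and the carbon-nitrogen triple bond of the ylide is drawn as a double bond in the product. The product has two five-membered rings sharing one atom: the carbon ring of the ketone and a new ring holding one oxygen and one nitrogen. C9 is the shared atom, bonded to O3, C5 and the two ring methylene groups. C8 now stands between N2 and O3.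

The energies are electronic, in the gas phase; one set of geometries, optimised at B3LYP-D3(BJ)/def2-SVP, serves both levels; each reaction energy is taken between the separate, relaxed molecules of the two sides. This step's reaction energy reads -52.3 kcal/mol at B3LYP-D3(BJ)/def2-SVP and -47.1 kcal/mol at B3LYP-D3(BJ)/def2-TZVP; that is a shift of +5.2 kcal/mol. Over 51 counted steps of this class, the median shift is +4.8 kcal/mol, with eight of ten between +3.8 kcal/mol and +7.0 kcal/mol; this step is among those counted and lies inside that span. For a further step of this class, its reaction energy at B3LYP-D3(BJ)/def2-SVP plus 4.8 kcal/mol stands for the one at B3LYP-D3(BJ)/def2-TZVP, with a margin of 2.2 kcal/mol (how far that span reaches from its median); what the margin covers is the shift's spread among the counted steps, not the error of either level. Applied to this step, the rule turns -52.3 kcal/mol into -47.5 kcal/mol (plus 4.8 kcal/mol); the calculation at B3LYP-D3(BJ)/def2-TZVP has -47.1 kcal/mol, a gap of 0.4 kcal/mol, inside the margin. This step's reaction energy is better taken from ωB97M-V/def2-TZVP, which on the same geometries gives -58.6 kcal/mol.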